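Student: When this cyclopropane imine meets methanimine, which bonds change, where on the path does the transition state sit, and how high is the barrier?

Start with what is drawn. The first partner is `CC1(N)/[C:1](=[N:4]/[H])[CH2:9]1`, a three-membered carbon ring. One ring carbon, C1, bears an imine nitrogen N4 outside the ring, and N4 carries the hydrogen H4. The second ring carbon is the methylene C9. The third ring carbon is quaternary and bears a methyl group and an amino group; it is bonded to both C1 and C9 but is not among the reacting atoms. The second partner is `[NH:3]=[CH2:5]`, with the methylene carbon C5 doubly bonded to N3. The product is `CC(N)([C:1]#[N:4])[CH2:9][CH2:5][NH2:3]`, an open chain with a cyano group.

Comparing the two sides tells us what must happen. C9-C5 forms and N3-H4 forms. C9-C1 breaks, which opens the ring, and N4-H4 breaks. The reacting atoms C1, N4, H4, N3, C5 and C9 make up a ring of six atoms at the transition state.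

Now to what one would expect from the structures alone. The forecaster reasoned that opening the small ring and making the cyano group both come from the breaking side. It therefore expected C9-C1 to change before C9-C5, with the new carbon-carbon bond closing afterwards. The forecaster pictured a path in two stages through one saddle point, ring opening with hydrogen shift and then bond closure. It expected the transition state to be central. For the barrier, the forecaster thought of a typical cyclic group transfer, which it expected to be eased by the ring opening.

Two conventions come next. For energies, energies are given in electronic energy at B3LYP-D3(BJ)/def2-SVP in the gas phase, unless something else is named, and a barrier is counted from the complex of the two partners. For the bonds, the charges are IAO charges and the bond orders are of Wiberg's kind, in the IAO basis.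

Now walk along the path from the reactant end. On the climb, look at the ring bond and at the hydrogen between the two nitrogens: at 26% of the stretch of the path in which the bonds change the electronic energy at B3LYP-D3(BJ)/def2-SVP in the gas phase is 24.9 kcal/mol above the complex of the two partners, with C9-C5 at 2.48 Å (bond order 0.18), N3-H4 at 1.49 Å (0.24), C9-C1 at 1.83 Å (0.62), N4-H4 at 1.10 Å (0.65). Where is the top? The calculation says that the transition state lies at 31% of the stretch of the path in which the bonds change. On the position: the blind forecast that the transition state would be central does not hold: judged by how far the bond changes have come, the transition state is early.

What about the two carbon-carbon bonds at that top? Here at the transition state, C9-C1 is further along than C9-C5. On the sequence along the whole path: the blind forecast that C9-C1 would change before C9-C5 along the path has the numbers leaning in its favour: they put C9-C1 ahead, though not by enough on every measure for a firm call.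

Next, look beyond the top at the distance between C9 and C5 and at where H4 now stands: at 75% of the stretch of the path in which the bonds change the electronic energy at B3LYP-D3(BJ)/def2-SVP in the gas phase is -9.6 kcal/mol above the complex of the two partners, with C9-C5 at 2.07 Å (bond order 0.78), N3-H4 at 1.02 Å (0.85), C9-C1 at 2.26 Å (0.05), N4-H4 at 1.90 Å (0.06). On the shape of the path: the blind forecast that the path would run in two stages does not hold: the path runs in one stage.

That leaves the height. For the top of this path the calculation gives a barrier of 26.5 kcal/mol in electronic energy above the complex of the two partners at B3LYP-D3(BJ)/def2-SVP in the gas phase. Single-point energies on the same geometries give a barrier of 31.4 kcal/mol in electronic energy above the complex of the two partners at ωB97M-V/def2-TZVP//B3LYP-D3(BJ)/def2-SVP in the gas phase. On the height: the blind forecast of 27.0 kcal/mol for the barrier in electronic energy above the complex of the two partners at B3LYP-D3(BJ)/def2-SVP in the gas phase came out 0.5 kcal/mol too high, which counts as a hit.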